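In `C[Si:6](C)(C)[CH2:1][C:8](c1cc(F)cc(F)c1)=[O:4]>>C[Si:6](C)(C)[O:4][C:8](c1cc(F)cc(F)c1)=[CH2:1]` a trimethylsilyl group sits on the methylene carbon C1, and C1 is bonded to the carbonyl carbon C8. C8 also carries O4 and an aryl ring with two fluorines, each meta to C8. On the right, silicon sits on O4 and C1 is a terminal methylene.

The step drawn here, read from left to right, is a 1,3-shift of a silyl group from carbon to oxygen.

The Si6-O4 bond forms and the Si6-C1 bond breaks. In the same step C1-C8 rises to a double bond and C8-O4 drops to a single bond.

From the structures one would expect the silicon-oxygen bond to be considerably stronger than the silicon-carbon bond. The forecaster reasoned that this gain would outweigh the cost of trading a carbon-oxygen double bond for a carbon-carbon double bond. The new double bond should also gain conjugation with the aryl ring. The forecaster expected a clearly downhill step on these counts. The forecaster expected the barrier to come from stretching Si6-C1 with Si6-O4 still long. It expected the carbonyl to lose its double-bond character along the way.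

How high is the saddle point, then? For the numbers, energies are given in electronic energy at ωB97M-V/def2-TZVP//B3LYP-D3(BJ)/def2-SVP in the gas phase, unless something else is named, and a barrier is counted from the reactant at its lowest located minimum. The calculation puts the step at a barrier of 30.6 kcal/mol in electronic energy above the reactant at its lowest located minimum at ωB97M-V/def2-TZVP//B3LYP-D3(BJ)/def2-SVP in the gas phase. The blind forecast of 32.0 kcal/mol for the barrier in electronic energy above the reactant at its lowest located minimum at ωB97M-V/def2-TZVP//B3LYP-D3(BJ)/def2-SVP in the gas phase lies 1.4 kcal/mol over the calculated value and counts as a hit.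

A barrier also needs a starting point. The minimum at the reactant end of the path is one of its own, and counted from there the saddle point stands at a barrier of 30.5 kcal/mol in electronic energy above the minimum at the reactant end of the path at ωB97M-V/def2-TZVP//B3LYP-D3(BJ)/def2-SVP in the gas phase.

The same geometries can then be taken to other levels. The barrier in electronic energy above the reactant at its lowest located minimum in the gas phase, always with the saddle point and the minima on both sides as optimised at B3LYP-D3(BJ)/def2-SVP, comes to 34.2 kcal/mol at B3LYP-D3(BJ)/def2-SVP, 33.5 kcal/mol at B3LYP-D3(BJ)/6-31G(d), 32.6 kcal/mol at B3LYP-D3(BJ)/def2-TZVP, 32.6 kcal/mol at M06-2X/6-31G(d) and 30.6 kcal/mol at ωB97M-V/def2-TZVP. Each of these can be set against the level of the geometry. In electronic energy in the gas phase, the change from B3LYP-D3(BJ)/def2-SVP to B3LYP-D3(BJ)/6-31G(d)//B3LYP-D3(BJ)/def2-SVP moves the barrier, counted from the reactant at its lowest located minimum, by 0.7 kcal/mol, which counts as about the same. Then, in electronic energy in the gas phase, the change from B3LYP-D3(BJ)/def2-SVP to B3LYP-D3(BJ)/def2-TZVP//B3LYP-D3(BJ)/def2-SVP lowers the barrier, counted from the reactant at its lowest located minimum, by 1.6 kcal/mol. Likewise, in electronic energy in the gas phase, the change from B3LYP-D3(BJ)/def2-SVP to M06-2X/6-31G(d)//B3LYP-D3(BJ)/def2-SVP lowers the barrier, counted from the reactant at its lowest located minimum, by 1.6 kcal/mol.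

Last comes the surrounding medium, with the level of the geometry kept throughout. Going from the gas phase to a conductor-like polarizable continuum model of acetonitrile at B3LYP-D3(BJ)/def2-SVP, in electronic energy, raises the barrier, counted from the reactant at its lowest located minimum, by 1.7 kcal/mol. Next, going from the gas phase to the SMD (solvation model based on density) continuum model of acetonitrile at B3LYP-D3(BJ)/def2-SVP, in electronic energy, raises the barrier, counted from the reactant at its lowest located minimum, by 1.5 kcal/mol. A second solvent comes next, and going from the gas phase to a conductor-like polarizable continuum model of toluene at B3LYP-D3(BJ)/def2-SVP, in electronic energy, moves the barrier, counted from the reactant at its lowest located minimum, by 0.9 kcal/mol, which counts as about the same. Finally, going from the gas phase to the SMD (solvation model based on density) continuum model of toluene at B3LYP-D3(BJ)/def2-SVP, in electronic energy, moves the barrier, counted from the reactant at its lowest located minimum, by 0.7 kcal/mol, which counts as about the same.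

The step ends at the product `C=C(O[Si](C)(C)C)c1cc(F)cc(F)c1`. The path ends show a reaction energy of -9.7 kcal/mol in electronic energy between the minima at the two ends of the path at ωB97M-V/def2-TZVP//B3LYP-D3(BJ)/def2-SVP in the gas phase. The level of the geometry shows a reaction energy of -7.2 kcal/mol in electronic energy between the minima at the two ends of the path at B3LYP-D3(BJ)/def2-SVP in the gas phase. The separate molecules show a reaction energy of -9.7 kcal/mol in electronic energy between the separate, relaxed molecules of the two sides at ωB97M-V/def2-TZVP//B3LYP-D3(BJ)/def2-SVP in the gas phase. The blind forecast of -12.0 kcal/mol for the reaction energy in electronic energy between the separate, relaxed molecules of the two sides at ωB97M-V/def2-TZVP//B3LYP-D3(BJ)/def2-SVP in the gas phase lies 2.3 kcal/mol under the calculated value.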